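Let us begin with what the forecaster can see and what stays hidden from it. It sees the two drawn structures, the list of bonds that change, and the question asked. It sees no energy, no distance and no bond order.

On the board we have `O=[C:3]1C[C:1](O)=[C:9](O)C[O:7]1` on the left. It is a six-membered ring in which the carbonyl carbon C3 is bonded to the ring oxygen O7, and in which C1 and C9 share a double bond, each of them carrying a hydroxyl group. On the right we have `O=[C:3]1C[C@@:1]1(O)[C@:9]1(O)C[O:7]1`. There we count two three-membered rings, joined through the bond between C1 and C9: one holds the carbonyl carbon, the other holds the oxygen. To get from left to right, C3-O7 breaks, C3-C1 forms, C9-O7 forms, and C9-C1 drops to a single bond. The four reacting atoms make a ring of four.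

From this alone, the forecaster reasoned that a four-centre exchange of bonds would get no electronic help. It thought that trading an unstrained six-membered ring for two three-membered rings should cost a great deal of energy. The forecaster concluded that the barrier should be very high, and it expected the hydroxyl groups to ease it only a little. The forecaster argued that a step so costly in energy should have a saddle point that looks like the product, with both new bonds expected to be short already. On the staging, the forecaster pictured C3 becoming cation-like as its bond to O7 stretches, and it expected the double bond to attack C3 through C1. The positive character left on C9 should then be supported by the hydroxyl group there, and the forecaster thought that O7 would close onto C9 afterwards. The forecaster inferred that the new carbon-carbon contact would be close to a stretched single bond at the saddle point, and it expected the new carbon-oxygen contact to be somewhat longer.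

Now we go through what the calculation gives, one thing at a time, starting with geometry. For the carbon-carbon bond of the new carbocycle, the calculation gives a C3-C1 distance of 1.57 Å at the transition state, to be set beside a C3-C1 distance of 1.49 Å at the product end of the path. On this distance, the blind forecast of 1.80 Å for C3-C1 at the transition state was 0.23 Å too long.

Then the oxygen. It has to leave one carbon and reach another, and we want both distances on the board. The calculation gives a C3-O7 distance of 1.36 Å at the reactant end of the path and a C3-O7 distance of 2.07 Å at the transition state. On the other side of the oxygen it gives a C9-O7 distance of 2.08 Å, where the closed ring has a C9-O7 distance of 1.41 Å at the product end of the path. On that distance, the blind forecast of 1.90 Å for C9-O7 at the transition state was 0.18 Å too short.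

What is the motion at the saddle point? The calculation finds a single imaginary frequency of 345i cm-1, and of the stretching of the three forming and breaking bonds in the imaginary mode, C3-O7 makes up 63%.

How far has each bond come? One word on conventions: bond orders are Wiberg bond orders in the IAO basis and charges are IAO charges, at B3LYP-D3(BJ)/def2-SVP. In these terms, C3-C1 has covered 85% of the way to its product bond order at the transition state, while C9-O7 has covered 31% of the way to its product bond order. For the breaking bond, C3-O7 has covered 76% of the way to its product bond order. As for the sequence, along the path C3-C1 changes before C9-O7, and along the path the bonds change in one stage. The charges belong here too. On the oxygen the calculation gives a charge of -0.33 e on O7 at the reactant end of the path and a charge of -0.55 e on O7 at the transition state. On the carbon it is heading for we find a charge of 0.06 e on C9 at the reactant end of the path and a charge of 0.35 e on C9 at the transition state. For the three bonds as a set, on average the three forming and breaking bonds stand at 64% of their change in bond order. On the position of the saddle point, the blind forecast that the transition state would be late holds: the saddle point is late.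

That leaves the energies, and here we fix the convention: the level is M06-2X/def2-TZVP//B3LYP-D3(BJ)/def2-SVP in the gas phase and the energies are given in electronic energy, unless something else is named; a barrier is counted from the minimum at the reactant end of the path. For the two ends of the path, the calculation gives a reaction energy in electronic energy between the minima at the two ends of the path at M06-2X/def2-TZVP//B3LYP-D3(BJ)/def2-SVP in the gas phase that comes to 60.9 kcal/mol. For the climb to the saddle point, it gives a barrier in electronic energy above the minimum at the reactant end of the path at M06-2X/def2-TZVP//B3LYP-D3(BJ)/def2-SVP in the gas phase that comes to 101.9 kcal/mol. On this number, the blind forecast of 58.0 kcal/mol for the barrier in electronic energy above the minimum at the reactant end of the path at M06-2X/def2-TZVP//B3LYP-D3(BJ)/def2-SVP in the gas phase was 43.9 kcal/mol too low.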